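The drawn structures come first: `c12[c:1]([nH:8]ccc1c(ccc2)Cc1nnc2n1nc(-c1cscc1)cc2)=[O:4].C[OH:5]>>c1ccc2c(c1Cc1nnc3ccc(nn31)-c1cscc1)cc[n:8][c:1]2[OH:4].C[OH:5]`. On the left, N8 carries H8 and sits beside C1, which bears O4 as a carbonyl oxygen, and methanol brings O5 with its H5. On the right, O4 carries the former H5, N8 bears no hydrogen, and the former H8 sits on O5. O4-H5 forms and H8-O5 forms, while N8-H8 breaks and H5-O5 breaks. The drawing shows a proton shift from a nitrogen to the oxygen of the carbonyl group beside it, with methanol carrying the proton.

What has to be known? Two things above all: how high the barrier stands, and where H8 stands between N8 and O5 in the transition structure. What could be said from the structures alone?

The forecaster saw the structures, the changing bonds, the method and the questions, but no number. The forecaster judged the substituted unit on the benzo ring to have little electronic influence. The forecaster reasoned that the amide portion would set the barrier. A relay through methanol should allow nearly linear proton transfers. The forecaster expected that relay to bring the barrier below that of a direct shift. The forecaster reasoned that the product form would lie uphill, which would also raise the barrier. Because the step would be uphill, the transition state should be somewhat late. H8 should lie near the middle between N8 and O5. The forecaster reasoned that the late character would favour the transfer to O5. The forecaster placed its bet accordingly, and it thought H8 would stand slightly closer to O5 than to N8.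

None of that is evidence yet, so what does the calculation have to offer? Both geometries and energies rest on a neural network potential, OrbMol v2. The potential stands in for ωB97M-V with def2-TZVPD. A small network taught on like steps at the potential's target DFT level adjusted the electronic energies and left the geometries unchanged. For everything below, the measure is gas-phase electronic energy, from the complex of both partners.

How far apart in energy do the two sides lie? The calculation gives a 4.6 kcal/mol reaction energy between the two end minima, where the products remain together as one complex. And how high is the climb itself? For the step as drawn, the saddle point gives an activation barrier of 16.5 kcal/mol. The blind guess of 19.0 kcal/mol for the barrier lies 2.5 kcal/mol over the calculated value. The start is one located arrangement of the partners, in one conformer, which need not be the lowest.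

A height alone says nothing about the geometry, so the atoms have to be examined one by one. The proton H5 comes up for inspection now. For H5 the computation gives an H5-O5 length of 0.98 Å at the path's start, and next come H5-O5 measuring 1.22 Å at the saddle and O4-H5 measuring 1.21 Å at the transition state. Then comes O4-H5 measuring 0.99 Å at the product end of the path.

Do lengths alone tell how much bonding remains? A second measure is needed. Wiberg bond orders were computed with GFN2-xTB. For H5 there are an O4-H5 bond order of 0.42 at the saddle point and an H5-O5 bond order of 0.42. What of the carbonyl unit? There the calculation reports an O4-C1 bond order of 1.34. For H8 the same measure brings an N8-H8 bond order of 0.44 and an H8-O5 bond order of 0.44.

That leaves the lengths around H8, the second question asked at the outset of this inquiry. On the nitrogen side the optimised structures have N8-H8 of length 1.02 Å at the path's start, and next comes N8-H8 measuring 1.27 Å in the transition structure. The guess of 1.29 Å for N8-H8 is 0.02 Å longer than the calculated value. And on the oxygen side? The saddle point comes with H8-O5 measuring 1.23 Å at the saddle point, and next comes H8-O5 measuring 0.98 Å at the end of the path. The blind guess of 1.21 Å for H8-O5 in the transition state is 0.02 Å shorter than the calculated value. The electronic energies include no zero-point energy, and a hydrogen moves in this step.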